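Which bonds have to be made and which have to give way in `O=[N+]([O-])c1ccc([N:5]=[N+:6]=[N-:9])cc1.C1C[CH:7]=[CH:4]1>>O=[N+]([O-])c1ccc([N:5]2[N:6]=[N:9][C@H:7]3CC[C@@H:4]23)cc1`? Two bonds form, N5-C4 and N9-C7, and each joins an end of the three-nitrogen chain to a carbon of the four-membered ring. C4-C7 drops to a single bond, and N5-N6 drops to a single bond as well. No atom leaves: every atom of both molecules stands in the product. The new ring holds N5, N6, N9, C7 and C4, five atoms, and shares C4-C7 with the original four-membered ring. The nitro group is bonded to the ring carbon opposite the one bearing N5, and its bonds stay as drawn.

The step drawn here, read from left to right, is a 1,3-dipolar cycloaddition of an azide to an alkene.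

A sceptic now asks where any number for this step comes from. The saddle point and the minima on both sides were optimised at B3LYP-D3(BJ)/def2-SVP, and every other level is a single point on those geometries. At the saddle point the reacting atoms form a ring of five atoms. Here the level is B3LYP-D3(BJ)/def2-SVP in the gas phase, energies are told in electronic energy and a barrier is measured from the separated molecules, save where something else is named. Two things are open. How far does the barrier at each other level stand from the one at the geometry's own level, and in which direction? And what is the reaction energy at each level?

A careful reader takes the levels one at a time, by functional and then by basis set. For the first of them, in electronic energy in the gas phase, the change from B3LYP-D3(BJ)/def2-SVP to B3LYP-D3(BJ)/def2-TZVP//B3LYP-D3(BJ)/def2-SVP raises the barrier, counted from the separated molecules, by 3.2 kcal/mol. Now a new functional, with two basis sets to examine: in electronic energy in the gas phase, the change from B3LYP-D3(BJ)/def2-SVP to ωB97X-D/6-311+G(d,p)//B3LYP-D3(BJ)/def2-SVP raises the barrier, counted from the separated molecules, by 4.9 kcal/mol. With the second basis set, in electronic energy in the gas phase, the change from B3LYP-D3(BJ)/def2-SVP to ωB97X-D/def2-TZVP//B3LYP-D3(BJ)/def2-SVP raises the barrier, counted from the separated molecules, by 7.9 kcal/mol. One level remains, and in electronic energy in the gas phase, the change from B3LYP-D3(BJ)/def2-SVP to M06-2X/def2-TZVP//B3LYP-D3(BJ)/def2-SVP raises the barrier, counted from the separated molecules, by 9.0 kcal/mol.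

What, then, are the barriers themselves, in the same order? The geometry's own level carries a barrier of 11.0 kcal/mol above the separated molecules, in electronic energy at B3LYP-D3(BJ)/def2-SVP in the gas phase. The first single point comes out at a barrier of 14.2 kcal/mol above the separated molecules, in electronic energy at B3LYP-D3(BJ)/def2-TZVP//B3LYP-D3(BJ)/def2-SVP in the gas phase. Next stands a barrier of 15.9 kcal/mol above the separated molecules, in electronic energy at ωB97X-D/6-311+G(d,p)//B3LYP-D3(BJ)/def2-SVP in the gas phase. Then comes a barrier of 18.9 kcal/mol above the separated molecules, in electronic energy at ωB97X-D/def2-TZVP//B3LYP-D3(BJ)/def2-SVP in the gas phase. The remaining level has a barrier of 20.0 kcal/mol above the separated molecules, in electronic energy at M06-2X/def2-TZVP//B3LYP-D3(BJ)/def2-SVP in the gas phase.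

What separates the two sides of the drawn equation, level by level? The geometry's own level has a reaction energy that comes to -37.4 kcal/mol between the separate, relaxed molecules of the two sides, in electronic energy at B3LYP-D3(BJ)/def2-SVP in the gas phase. The first single point has a reaction energy that comes to -31.1 kcal/mol between the separate, relaxed molecules of the two sides, in electronic energy at B3LYP-D3(BJ)/def2-TZVP//B3LYP-D3(BJ)/def2-SVP in the gas phase. Next stands a reaction energy that comes to -40.5 kcal/mol between the separate, relaxed molecules of the two sides, in electronic energy at ωB97X-D/6-311+G(d,p)//B3LYP-D3(BJ)/def2-SVP in the gas phase. Then comes a reaction energy that comes to -37.2 kcal/mol between the separate, relaxed molecules of the two sides, in electronic energy at ωB97X-D/def2-TZVP//B3LYP-D3(BJ)/def2-SVP in the gas phase. The remaining level has a reaction energy that comes to -35.8 kcal/mol between the separate, relaxed molecules of the two sides, in electronic energy at M06-2X/def2-TZVP//B3LYP-D3(BJ)/def2-SVP in the gas phase.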